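`F[C:2]([CH:1]=[CH2:5])=[CH2:7].NC(=O)[CH:8]=[CH2:9]`

Look at the bonds before anything else. C5-C9 forms and C7-C8 forms. Inside the diene `[CH2:5]=[CH:1][C:2](=[CH2:7])F`, C5-C1 drops to a single bond and C2-C7 drops to a single bond, while C1-C2 rises to a double bond. In the partner `[CH2:9]=[CH:8]C(N)=O`, C9-C8 drops to a single bond. With labels the whole step is `F[C:2]([CH:1]=[CH2:5])=[CH2:7].NC(=O)[CH:8]=[CH2:9]>>NC(=O)[C@@H:8]1[CH2:7][C:2](F)=[CH:1][CH2:5][CH2:9]1`. The fluorine stays on C2 and the amide group stays on C8. At the transition state the reacting atoms form a ring of six atoms, the approach is endo and the diene is s-cis.

Now you ask how high the barrier is. Which barrier do you mean? Counted from where? At which level? In which medium? You have to fix a convention, and it is this: unless something else is named, an energy here is an electronic energy at ωB97M-V/def2-TZVP on geometries from B3LYP-D3(BJ)/def2-SVP in the gas phase, and a barrier is counted from the separated molecules. On that convention the step has a barrier in electronic energy above the separated molecules at ωB97M-V/def2-TZVP//B3LYP-D3(BJ)/def2-SVP in the gas phase that comes to 19.2 kcal/mol.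

Take the starting point of the count. Two partners offer you a second place to begin. What do you get from that other zero? The same step then has a barrier in electronic energy above the complex of the two partners at ωB97M-V/def2-TZVP//B3LYP-D3(BJ)/def2-SVP in the gas phase that comes to 21.2 kcal/mol. And at the level of the geometries themselves, how far apart do the two zeros lie? There, counted from the complex of the two partners the barrier in electronic energy at B3LYP-D3(BJ)/def2-SVP in the gas phase is 3.2 kcal/mol higher than counted from the separated molecules. Keep basis-set superposition in mind: with a double-zeta basis, partners that sit close use each other's basis functions, so the complex and the saddle point both come out a few kcal/mol too low relative to the separated molecules.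

Next you keep every geometry and change only the level. What does each one give? Side by side, with the saddle point and the minima on both sides kept as optimised at B3LYP-D3(BJ)/def2-SVP, the barrier in electronic energy above the separated molecules in the gas phase comes to 12.4 kcal/mol at B3LYP-D3(BJ)/def2-SVP, 16.4 kcal/mol at B3LYP-D3(BJ)/def2-TZVP, 13.4 kcal/mol at PBE0-D3(BJ)/def2-TZVP, 18.8 kcal/mol at ωB97X-D/6-311+G(d,p) and 19.2 kcal/mol at ωB97M-V/def2-TZVP. Set two of these against the geometry's own level. For the change of basis alone, in electronic energy in the gas phase, the change from B3LYP-D3(BJ)/def2-SVP to B3LYP-D3(BJ)/def2-TZVP//B3LYP-D3(BJ)/def2-SVP raises the barrier, counted from the separated molecules, by 4.0 kcal/mol. For the other, in electronic energy in the gas phase, the change from B3LYP-D3(BJ)/def2-SVP to ωB97X-D/6-311+G(d,p)//B3LYP-D3(BJ)/def2-SVP raises the barrier, counted from the separated molecules, by 6.4 kcal/mol.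

That leaves the medium. What does a continuum around the molecules do to the count? For the first model of acetonitrile, going from the gas phase to a conductor-like polarizable continuum model of acetonitrile at B3LYP-D3(BJ)/def2-SVP, in electronic energy, moves the barrier, counted from the separated molecules, by 0.3 kcal/mol, which counts as about the same. For the second, going from the gas phase to the SMD (solvation model based on density) continuum model of acetonitrile at B3LYP-D3(BJ)/def2-SVP, in electronic energy, moves the barrier, counted from the separated molecules, by 0.5 kcal/mol, which counts as about the same. Turn to toluene, where going from the gas phase to a conductor-like polarizable continuum model of toluene at B3LYP-D3(BJ)/def2-SVP, in electronic energy, moves the barrier, counted from the separated molecules, by 0.2 kcal/mol, which counts as about the same. Finally, going from the gas phase to the SMD (solvation model based on density) continuum model of toluene at B3LYP-D3(BJ)/def2-SVP, in electronic energy, moves the barrier, counted from the separated molecules, by 0.0 kcal/mol, which counts as about the same.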